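`C/[N+:10]([CH2-:4])=[CH:6]/C.CC(C)[C:7]#[CH:9]>>CC(C)[C:7]1=[CH:9][CH2:4][N:10](C)[C@H:6]1C`

`C/[N+:10]([CH2-:4])=[CH:6]/[C:8](C)=[O:2].CC(C)[C:7]#[CH:9]>>CC(C)[C:7]1=[CH:9][CH2:4][N:10](C)[C@@H:6]1[C:8](C)=[O:2]`

As drawn, from left to right, either reaction is a 1,3-dipolar cycloaddition of an azomethine ylide to an alkyne.

The one change between the two structures is the group on C6: the methyl member has a methyl group there, and the acetyl member has an acetyl group, joined to C6 through its carbonyl carbon C8, with O2 as the carbonyl oxygen. Everything else is common to both. Each ylide is a chain of three atoms: C4, a methylene end drawn with the negative charge; N10, drawn with the positive charge and carrying a methyl group; and C6, double-bonded to N10 and carrying one hydrogen. The alkyne partner is the same molecule in both members, with an isopropyl group on C7 and a hydrogen on the end carbon C9. In both reactions two bonds form, C6-C7 and C4-C9, and no bond breaks as drawn. C7-C9 is a triple bond in the alkyne and a double bond in the product, and the ylide's carbon-nitrogen double bond is drawn single in the product. C6, the atom bearing the changed group, is itself one of the atoms that takes a new bond. Each product is a neutral ring of five atoms, N10, C4, C9, C7 and C6, keeping the isopropyl group on C7, the methyl group on N10 and the changed group on C6, which is a stereocentre.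

Gaps of 1.0 kcal/mol or less are left uncalled; every barrier below is an electronic energy in the gas phase; the zero of both barriers is the separated molecules; no structure is optimised anew for either level: the geometries are those of B3LYP-D3(BJ)/def2-SVP.

At M06-2X/def2-TZVP one finds a barrier of 2.7 kcal/mol for the methyl member and of 7.3 kcal/mol for the acetyl member; between the two lies a gap of 4.6 kcal/mol, the methyl member being the lower.

At ωB97M-V/def2-TZVP the barrier is 2.4 kcal/mol for the methyl member and 6.7 kcal/mol for the acetyl member: the two lie 4.3 kcal/mol apart, and the methyl member has the lower barrier.

The barriers move by -0.3 kcal/mol for the methyl member and by -0.6 kcal/mol for the acetyl member between M06-2X/def2-TZVP and ωB97M-V/def2-TZVP; the gap, the acetyl member's barrier less the methyl member's, goes from +4.6 kcal/mol to +4.3 kcal/mol: a move of 0.3 kcal/mol.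

Taking the counted pairs of the class together, 120 pairs of 121 reactions, the sizes of the moves have these medians: 0.7 kcal/mol for a barrier, 0.2 kcal/mol for a gap; for eight of ten gaps the move is 0.3 kcal/mol or less; of the 74 pairs whose gap is called at M06-2X/def2-TZVP, the order at ωB97M-V/def2-TZVP is the same in 67, the reverse in none and too close to call in 7; this pair is one of those counted.

When a further pair of the class is taken up, the estimate of the gap at ωB97M-V/def2-TZVP is the gap at M06-2X/def2-TZVP, to within 0.3 kcal/mol in eight cases of ten; a single barrier is another matter: its median move, 0.7 kcal/mol, is at least twice the gap's, 0.2 kcal/mol; these numbers are on the change of level alone, not on how true either level is.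

With 0.3 kcal/mol, the move of this pair's gap lies within the allowance of 0.3 kcal/mol; and the order stands: the lower barrier is the methyl member's at M06-2X/def2-TZVP and at ωB97M-V/def2-TZVP.

How often such an estimate holds was counted on some computed cases of the class; for further cases it may hold less often.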